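`CC(C)[C:6]#[N+:1][O-:3].c1coc([C:4]#[N:9])n1`

What happens to this ring-forming reaction when the group on C4 is changed, and which quantity goes along with the barrier?

Start with that one position. C4 is the carbon of the cyano group in the varied partner, and four groups are tried on it: oxazol-2-yl, propyl, 3,5-difluorophenyl and methoxymethyl. The four partners are drawn as `N#Cc1ncco1`, `CCCC#N`, `N#Cc1cc(F)cc(F)c1` and `COCC#N`. Each of them meets the same molecule, `CC(C)[C:6]#[N+:1][O-:3]`. There, C6 carries a branched three-carbon group and is triple-bonded to N1, and N1 carries O3, with a formal plus charge on N1 and a formal minus charge on O3.

Take the oxazol-2-yl case as the model: `CC(C)[C:6]#[N+:1][O-:3].c1coc([C:4]#[N:9])n1>>CC(C)[c:6]1[n:1][o:3][c:4](-c2ncco2)[n:9]1`. Two bonds form in every member, C6-N9 and O3-C4. Read around the product, the ring runs C6, N1, O3, C4, N9 and back to C6, and the varied group stands on C4, between O3 and N9. C6-N1 and N9-C4 are triple bonds in the reactants and ring bonds in the product. At the transition state of every member, the reacting atoms form a ring of five atoms.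

Where does the variation sit? It is bonded directly to C4, one of the reacting atoms, and it stays outside the new ring. As drawn, the members fall into two pairs. In the oxazol-2-yl and 3,5-difluorophenyl members, C4 is bonded to a ring carbon. The oxazol-2-yl ring has five atoms, and its attached carbon stands between the ring nitrogen and the ring oxygen. The 3,5-difluorophenyl ring has six carbons, and each fluorine sits on a carbon two bonds from the attached one. In the propyl and methoxymethyl members, C4 is bonded to the methylene end of an open chain. The propyl chain continues with carbon alone, while the methoxymethyl chain continues with an oxygen that bears a methyl group.

How high is the climb in each member? One convention comes before any energy: unless something else is named, an energy here is an electronic energy at ωB97M-V/def2-TZVP on geometries from B3LYP-D3(BJ)/def2-SVP in the gas phase and a barrier is counted from the separated molecules. For the oxazol-2-yl reaction drawn above, the calculation gives a barrier for the oxazol-2-yl member of 11.6 kcal/mol in electronic energy above the separated molecules at ωB97M-V/def2-TZVP//B3LYP-D3(BJ)/def2-SVP in the gas phase. Of the other three, the barrier in electronic energy above the separated molecules at ωB97M-V/def2-TZVP//B3LYP-D3(BJ)/def2-SVP in the gas phase for the propyl member, 12.6 kcal/mol, is higher than that for the 3,5-difluorophenyl member, 11.2 kcal/mol. The lowest barrier in electronic energy above the separated molecules at ωB97M-V/def2-TZVP//B3LYP-D3(BJ)/def2-SVP in the gas phase in the series is 9.9 kcal/mol, for the methoxymethyl member.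

Now the reaction energies. Across the four members, in rising order of the reaction energy in electronic energy between the separate, relaxed molecules of the two sides at ωB97M-V/def2-TZVP//B3LYP-D3(BJ)/def2-SVP in the gas phase: the 3,5-difluorophenyl member, -62.7 kcal/mol, and the oxazol-2-yl member, -62.6 kcal/mol, about the same; the methoxymethyl member, -59.9 kcal/mol, and the propyl member, -59.4 kcal/mol, about the same. Does the reaction energy go along with the barrier here?

Among the four members, in two of the three pairs that differ in both, the lower barrier in electronic energy above the separated molecules at ωB97M-V/def2-TZVP//B3LYP-D3(BJ)/def2-SVP in the gas phase goes with the higher reaction energy between the separate, relaxed molecules of the two sides, in the other one with the lower: the two do not go one way together; in one further pair the barrier differs though the reaction energy does not.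

Turn now to the atoms of the new ring. A word on terms: by bond order is meant the Wiberg bond order in the IAO basis, by charge the IAO charge, at B3LYP-D3(BJ)/def2-SVP.

O3 bears the formal minus charge in the reactant and takes up a new bond to C4. How much charge does it carry at the transition state? Set side by side, in rising order of the charge on O3 at the transition state: the propyl member, -0.39 e, and the 3,5-difluorophenyl member, -0.38 e, and the methoxymethyl member, -0.38 e, about the same; the oxazol-2-yl member, -0.35 e.

Next, how long is the forming bond between C6 and N9? The optimised structures have C6-N9 measuring 2.07 Å at the transition state of the oxazol-2-yl member, C6-N9 measuring 2.04 Å at the transition state of the propyl member and C6-N9 measuring 2.05 Å at the transition state of the 3,5-difluorophenyl member. The methoxymethyl structure has C6-N9 measuring 2.05 Å at the transition state of the methoxymethyl member.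

That leaves the question of how far each new bond has come. The transition state is early in all four members. In the propyl member, C6-N9 has covered 26% of the way to its product bond order at the transition state of the propyl member, and O3-C4 has covered 19% of the way to its product bond order. Turning to the oxazol-2-yl member, C6-N9 has covered 24% of the way to its product bond order at the transition state of the oxazol-2-yl member, and O3-C4 has covered 21% of the way to its product bond order. For this member the two bonds can be set against each other directly: C6-N9 and O3-C4 are about equally far along at the transition state of the oxazol-2-yl member.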